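`C/[N+:9]([CH2-:8])=[CH:2]/C#N.C[C:5](C=O)=[CH2:1]>>C[N:9]1[CH2:8][CH2:1][C@:5](C)(C=O)[C@@H:2]1C#N`

`C/[N+:9]([CH2-:8])=[CH:2]/C#N.C[C:5](C#N)=[CH2:1]>>C[N:9]1[CH2:8][CH2:1][C@:5](C)(C#N)[C@@H:2]1C#N`

The two reactions shown share their class: either one, taken from left to right as drawn, is a 1,3-dipolar cycloaddition of an azomethine ylide to an alkene.

Same in both, the left-hand side's first molecule: the azomethine ylide, with the formal negative charge on the methylene carbon C8 and the formal positive charge on N9. N9 also carries a methyl group, and C2, at the far end of the ylide, carries a cyano group. Second molecule on the left: an alkene with a terminal methylene carbon C1 and a substituted carbon C5, which bears a methyl group. Right-hand side, formyl member and cyano member alike: one molecule, a five-membered ring running N9, C8, C1, C5, C2 and back to N9. New on the right: C2-C5 forms and C8-C1 forms. C5-C1 drops to a single bond. The ylide's carbon-nitrogen double bond is single on the right, and both formal charges are gone. Now the one change between members: the formyl member has a formyl group on C5 and the cyano member has a cyano group there. On both sides that group sits directly on C5, an atom whose bonds change: the alkene carbon on the left, a ring carbon on the right.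

One definition serves both members: right-hand side less left-hand side, taken between the separate, relaxed molecules of the two sides; lower means further towards the negative; at 1.0 kcal/mol or less apart, two reaction energies are too close to call; reactants and products keep their gas-phase structures, and the solvent model is applied to these in a single-point calculation; only the medium changes; the reaction energies stay electronic and at B3LYP-D3(BJ)/def2-SVP.

In the gas phase the reaction energy of the formyl member is -50.9 kcal/mol and that of the cyano member -52.4 kcal/mol, so that the cyano member lies 1.5 kcal/mol lower.

Taken in a conductor-like polarizable continuum model of toluene, the reaction energy is -48.0 kcal/mol in the formyl member's case and -49.9 kcal/mol in the cyano member's; the cyano member's reaction energy is the lower of the two, by 1.9 kcal/mol.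

The cyano member's reaction energy less the formyl member's equals the energy of an exchange on paper, in which the cyano member's reaction runs forwards and the formyl member's backwards.

As the medium changes, the formyl member's reaction energy shifts by +2.9 kcal/mol, the cyano member's by +2.5 kcal/mol; with its sign, the difference is -1.5 kcal/mol before and -1.9 kcal/mol after the change, 0.4 kcal/mol apart.

Within the class (381 counted pairs from 354 reactions), signs aside, the median is 2.3 kcal/mol for a reaction energy's shift and 0.3 kcal/mol for a difference's change, and 0.5 kcal/mol bounds the change in eight pairs out of ten; ranking is possible in the gas phase for 298 pairs: in the conductor-like model of toluene the ranking comes out the same in 288, opposite in none, too close to call in 10; this pair is part of that count.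

On a further pair from this class, the difference in the gas phase is kept as the estimate in the conductor-like model of toluene, with 0.5 kcal/mol either way covering eight cases out of ten; in 288 of the 298 ranked pairs the lower member stays the same; the 0.3 kcal/mol of a difference compares with 2.3 kcal/mol for a reaction energy on its own: at least double; what is measured is the change of medium, not the error of the continuum model.

This pair's own difference changes by 0.4 kcal/mol between the two settings, within the rule's 0.5 kcal/mol; and the cyano member keeps the lower reaction energy from the gas phase to the conductor-like model of toluene.

How often such an estimate holds was counted on some computed cases of the class; for further cases it may hold less often.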